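Look first at what sits on the reacting atoms. The reactant is `N#C[C:2]1=[C:5](c2ccc(Br)cc2)[C@H:1]2[CH:3]=[CH:8][C@@H:9]1O2`, a six-membered carbon ring with one oxygen bridging across it. That oxygen joins C1 and C9, the two bridgehead carbons, and each of them carries one hydrogen. Next to C9 stands C2, which bears the cyano group. Next to C1 stands C5, which bears a phenyl ring with a bromine at its para position. C2 and C5 are joined by a double bond. The remaining two ring carbons, C3 and C8, carry one hydrogen each and share a double bond of their own, with C3 attached to C1 and C8 attached to C9.

What becomes of this skeleton? Here is the reaction as drawn: `N#C[C:2]1=[C:5](c2ccc(Br)cc2)[C@@H:1]2O[C@H:9]1[CH:8]=[CH:3]2>>N#C[C:2]#[C:5]c1ccc(Br)cc1.o1[cH:1][cH:3][cH:8][cH:9]1`. Where do the atoms end up? The triple-bonded product `N#C[C:2]#[C:5]c1ccc(Br)cc1` keeps C2 and C5, and `[cH:8]1[cH:3][cH:1]o[cH:9]1` keeps C1, C3, C8, C9 and the oxygen. So two ring bonds must break, C1-C5 and C9-C2. And the bonds that stay? C1-C3 rises to a double bond, and so does C8-C9, while C3-C8 drops to a single bond. C2-C5, a double bond in the reactant, is a triple bond in the product that carries the cyano group. Both carbon-oxygen bonds remain, and the oxygen ends up in a five-membered ring. One molecule gives two, and read from right to left this is a Diels-Alder addition of furan across a triple bond.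

How high is the barrier to this fragmentation? Each number in a solvent rests on single points at the gas-phase geometries, in electronic energy at B3LYP-D3(BJ)/def2-SVP, and is set against the gas phase; the barrier is counted from the minimum at the reactant end of the path; up to 0.5 kcal/mol counts as about the same. For the fragmentation of the bridged ring, the calculation finds a barrier of 33.0 kcal/mol in the gas phase. With the conductor-like model, acetonitrile lowers the barrier by 0.7 kcal/mol; toluene lowers it by 0.3 kcal/mol: the second counts as about the same as in the gas phase. With SMD, acetonitrile lowers the barrier by 0.2 kcal/mol; toluene raises it by 0.2 kcal/mol: both count as about the same as in the gas phase. Which of the two continuum models is used, the conductor-like one or SMD, moves the barrier by no more than 0.5 kcal/mol for either solvent. By charge is meant the IAO charge. The labelled atoms are the six ring carbons as drawn, C1 and C9 at the bridgeheads, C2 with the cyano group, C5 with the bromophenyl ring, C3 and C8 in the second double bond: C1-C5 and C9-C2 break, C1-C3 and C8-C9 rise to double bonds, C3-C8 drops to a single bond and C2-C5 becomes a triple bond. At the transition state the labelled atoms bear about as much charge, signs aside, as at the reactant end of the path. Of every 100 steps computed alike whose labelled atoms bear about as much charge, signs aside, at the transition state, acetonitrile in the conductor-like model lowers the barrier in 46, leaves it about the same in 36 and raises it in 18: this step is one of the 46 with the lower barrier; in SMD acetonitrile leaves this step's barrier about the same.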